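Two bonds concern me in `c12c(c(N)ccc2Nc2cc(cc(C)c2)C)[n:7][cH:4][nH]c1=O.[Br:8][CH2:2]C=C>>Nc1ccc(c2c(=O)[nH][cH:4][n+:7]([CH2:2]C=C)c12)Nc1cc(cc(C)c1)C.[Br-:8]`: N7-C2 forms and C2-Br8 breaks. N7 is a ring nitrogen of the substrate, bonded to two ring atoms, and C2 is the methylene carbon of the allyl bromide that bears Br8. In the product N7 carries the allyl group and a formal positive charge, and Br8 stands alone as bromide. The amino group and the nitrogen bearing the dimethylphenyl ring stay as drawn.

In kind, the step is a substitution of halide by a pyridine-type nitrogen.

I have one saddle point to deal with. How high is it? Which kind of energy do I quote? From which zero do I count? I take these in turn.

I fix the terms: the measure is gas-phase electronic energy, from the isolated molecules, unless said otherwise. Both energies and geometries rest on the neural network potential OrbMol v2. The saddle point of this step stands at a 34.7 kcal/mol barrier in electronic energy above the separate molecules. I write that down as my reference. The barrier belongs to a single initial conformer.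

Now the kind of energy. Electronic energy is my base, and the next kind I can place is free energy. The treatment of low modes after Grimme gives each vibration an entropy between that of a harmonic oscillator and that of a free rotor, the softer the vibration the closer to the rotor, while zero-point energy and enthalpy stay harmonic. For the same saddle point I write a 48.9 kcal/mol barrier in free energy (low modes treated after Grimme, 298 K, 1 atm) above the isolated molecules. Free energy instead of electronic energy lifts the barrier counted from the isolated molecules by 14.2 kcal/mol.

Now the zero. Two partners offer me two zeros. How far apart do they lie? The electronic barrier is 7.1 kcal/mol higher from the two partners' complex than from the separated molecules. Same saddle point, other zero: I write a 41.8 kcal/mol barrier in electronic energy above the complex of the two partners. Beside it goes a 43.0 kcal/mol barrier in free energy above the partners' complex. The potential approximates ωB97M-V/def2-TZVPD.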